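Note to self, start from the drawing: `N#Cc1cccc([N+:10]#[C-:7])c1.CS[c:3]1[n:9][n:6][c:1](SC)[n:5][n:2]1>>CS[C@:3]12[C:7](=[N:10]c3cccc(C#N)c3)[C@:1](SC)([N:6]=[N:9]1)[N:5]=[N:2]2`. Each of the ring carbons C1 and C3 carries a methylthio group, and each has two ring nitrogens beside it: N5 and N6 on C1, N2 and N9 on C3. C7 is the terminal isocyanide carbon, bound to N10, and N10 carries the aryl ring with its meta cyano group. Partner A is `[C-:7]#[N+:10]c1cccc(C#N)c1`, which bears C7 and N10, and partner B is `CS[c:3]1[n:9][n:6][c:1](SC)[n:5][n:2]1`, which bears C1, N2, C3, N5, N6 and N9. As drawn, from left to right, this step is a [4+1] cycloaddition of an isocyanide to a 1,2,4,5-tetrazine.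

Two bonds form, C7-C3 and C7-C1. C1 and C3 stand across the ring from each other, so C7 ends up bridging them. N2-N5 rises to a double bond, and so does N6-N9. C3-N2, C3-N9, N5-C1 and C1-N6 each drop to a single bond. C7-N10 is drawn triple on the left and double on the right. One convention for the bond talk below: the charges are IAO charges and the bond orders are of Wiberg's kind, in the IAO basis, at B3LYP-D3(BJ)/def2-SVP.

The forecaster reasoned that the methylthio groups would make the tetrazine a weaker electrophile. It also reasoned that the cyano group would pull electron density away from C7 and weaken its nucleophilicity. Both effects were expected to push the barrier upward. The forecaster expected C7 to engage one ring carbon through its lone pair and the second bond to lag. The forecaster thought the sulfur substituents and the aryl group would break the symmetry. The forecaster pictured C7-C1 as the shorter, leading bond and C7-C3 as the trailing one, so C7-C1 should be further along in bond order.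

Now the saddle point. The optimised structure has 2.09 Å for C7-C3 and 1.91 Å for C7-C1 at the transition state. The forecast of 2.45 Å for C7-C3 came out 0.36 Å too long. The forecast of 2.05 Å for C7-C1 came out 0.14 Å too long, which counts as a hit. For scale, the product end of the path has a C7-C3 distance of 1.56 Å at the product end of the path and a C7-C1 distance of 1.57 Å.

How far has each forming bond come? The saddle point carries a C7-C3 bond order of 0.34 at the transition state and a C7-C1 bond order of 0.47. C7-C3 stands at 39% of its change in bond order, and C7-C1 stands at 55% of its change in bond order. The blind forecast that C7-C1 would be further along than C7-C3 at the transition state has the numbers leaning its way: they put C7-C1 ahead, though not by enough on every measure for a firm call. Inside the ring, the same structure has an N2-N5 bond order of 1.63 at the transition state and an N6-N9 bond order of 1.60. On average the two forming bonds stand at 47% of their change in bond order, and the transition state is central.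

Which partner gives electrons? Partner A has given up 0.18 e of charge at the transition state, and partner B has taken up 0.18 e of charge at the transition state. On the orbital side, the gap from the HOMO of partner A to the LUMO of partner B at B3LYP-D3(BJ)/def2-SVP, 4.9 eV, is larger than the gap from the HOMO of partner B to the LUMO of partner A at B3LYP-D3(BJ)/def2-SVP, 4.1 eV.

Energies next. Unless the sentence names something else, read every energy as electronic energy at ωB97M-V/def2-TZVP on geometries from B3LYP-D3(BJ)/def2-SVP in the gas phase and every barrier as measured from the complex of the two partners. What does it cost to bend each partner into shape? The electronic distortion energy of partner A at B3LYP-D3(BJ)/def2-SVP in the gas phase, 0.1 kcal/mol, is smaller than that of partner B, 31.6 kcal/mol. Against that stands an electronic interaction energy of -14.5 kcal/mol between the two distorted partners at the transition state at B3LYP-D3(BJ)/def2-SVP in the gas phase.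

How high is the climb? The calculation gives a barrier of 30.6 kcal/mol at ωB97M-V/def2-TZVP//B3LYP-D3(BJ)/def2-SVP in the gas phase, in electronic energy, above the complex of the two partners. The blind forecast of 18.0 kcal/mol for the barrier in electronic energy above the complex of the two partners at ωB97M-V/def2-TZVP//B3LYP-D3(BJ)/def2-SVP in the gas phase came out 12.6 kcal/mol too low. And where does the step end? The path closes with a 7.3 kcal/mol reaction energy at ωB97M-V/def2-TZVP//B3LYP-D3(BJ)/def2-SVP in the gas phase, in electronic energy, between the minima at the two ends of the path.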